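One new bond has to be made in `O=[N+]([O-])c1cccc([C:8]([CH:7]=[CH2:9])=[N+:5]=[N-:6])c1>>O=[N+]([O-])c1cccc([C:8]2=[CH:7][CH2:9][N:6]=[N:5]2)c1`: C9-N6. No bond breaks as drawn. The chain runs C9, C7, C8, N5, N6, and the new bond joins its two ends, so a ring of five atoms closes. In the same step C7-C8 rises to a double bond, and C9-C7 and C8-N5 each drop to a single bond. The formal charges that N5 and N6 carry in the reactant are gone in the product. As drawn, from left to right, this step is a 1,5-electrocyclisation of a vinyldiazo compound to a 3H-pyrazole.

Where does the calculation stand for this step? The saddle point and the minima on both sides were optimised at B3LYP-D3(BJ)/def2-SVP, and each further level named below is a single point on those geometries.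

How high is the barrier at the level of the geometries themselves, and what energy separates the two ends? What follows is electronic energy at B3LYP-D3(BJ)/def2-SVP in the gas phase wherever nothing else is named, with each barrier counted from the reactant at its lowest located minimum. The ring closure has to pass a barrier of 23.9 kcal/mol in electronic energy above the reactant at its lowest located minimum at B3LYP-D3(BJ)/def2-SVP in the gas phase. Its two ends are separated by a reaction energy in electronic energy between the separate, relaxed molecules of the two sides at B3LYP-D3(BJ)/def2-SVP in the gas phase that comes to -8.6 kcal/mol.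

What does B3LYP-D3(BJ)/def2-TZVP make of these structures? Here the step has a barrier of 23.9 kcal/mol in electronic energy above the reactant at its lowest located minimum at B3LYP-D3(BJ)/def2-TZVP//B3LYP-D3(BJ)/def2-SVP in the gas phase. Its two ends stand at a reaction energy in electronic energy between the separate, relaxed molecules of the two sides at B3LYP-D3(BJ)/def2-TZVP//B3LYP-D3(BJ)/def2-SVP in the gas phase that comes to -8.1 kcal/mol. Going from B3LYP-D3(BJ)/def2-SVP to B3LYP-D3(BJ)/def2-TZVP//B3LYP-D3(BJ)/def2-SVP, in electronic energy in the gas phase, moves the barrier, counted from the reactant at its lowest located minimum, by 0.1 kcal/mol, which counts as about the same.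

And B3LYP/6-31G(d), on the same structures? The calculation now returns a barrier of 22.0 kcal/mol in electronic energy above the reactant at its lowest located minimum at B3LYP/6-31G(d)//B3LYP-D3(BJ)/def2-SVP in the gas phase. For the two ends it returns a reaction energy in electronic energy between the separate, relaxed molecules of the two sides at B3LYP/6-31G(d)//B3LYP-D3(BJ)/def2-SVP in the gas phase that comes to -12.7 kcal/mol. Going from B3LYP-D3(BJ)/def2-SVP to B3LYP/6-31G(d)//B3LYP-D3(BJ)/def2-SVP, in electronic energy in the gas phase, lowers the barrier, counted from the reactant at its lowest located minimum, by 1.9 kcal/mol.

The next name on the list of levels is another functional. What does M06-2X/6-311+G(d,p) assign to this saddle point? The step now carries a barrier of 26.6 kcal/mol in electronic energy above the reactant at its lowest located minimum at M06-2X/6-311+G(d,p)//B3LYP-D3(BJ)/def2-SVP in the gas phase. Between its ends stands a reaction energy in electronic energy between the separate, relaxed molecules of the two sides at M06-2X/6-311+G(d,p)//B3LYP-D3(BJ)/def2-SVP in the gas phase that comes to -13.6 kcal/mol. Going from B3LYP-D3(BJ)/def2-SVP to M06-2X/6-311+G(d,p)//B3LYP-D3(BJ)/def2-SVP, in electronic energy in the gas phase, raises the barrier, counted from the reactant at its lowest located minimum, by 2.7 kcal/mol.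

One question is left: what happens when the basis set is exchanged and M06-2X/def2-TZVP is used? The ring closure then has a barrier of 27.6 kcal/mol in electronic energy above the reactant at its lowest located minimum at M06-2X/def2-TZVP//B3LYP-D3(BJ)/def2-SVP in the gas phase. Its two ends show a reaction energy in electronic energy between the separate, relaxed molecules of the two sides at M06-2X/def2-TZVP//B3LYP-D3(BJ)/def2-SVP in the gas phase that comes to -12.0 kcal/mol. Going from B3LYP-D3(BJ)/def2-SVP to M06-2X/def2-TZVP//B3LYP-D3(BJ)/def2-SVP, in electronic energy in the gas phase, raises the barrier, counted from the reactant at its lowest located minimum, by 3.8 kcal/mol.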